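In the reaction `COC(=O)C[N+:7](=[CH2:4])[O-:3].C1CC1[CH:5]=[CH2:2]>>COC(=O)C[N:7]1[CH2:4][CH2:2][C@@H:5](C2CC2)[O:3]1`, the substituents stand at two places. On the left-hand partner, N7 carries a formal positive charge, O3 a formal negative charge, and C4 is a bare methylene end, doubly bonded to N7. The only group on this partner is attached to N7: a methylene link leading to the ester group. On the right-hand partner, C2 is again a methylene end, while C5, its neighbour across the double bond, bears a hydrogen and the cyclopropyl group. The ester group thus sits next to a nitrogen that forms no new bond, and the cyclopropyl group stands directly on a carbon that does.

The step drawn here, read from left to right, is a 1,3-dipolar cycloaddition of a nitrone to an alkene.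

Two bonds form, C4-C2 and O3-C5, and a ring of five atoms closes through N7, C4, C2, C5 and O3. C4-N7 and C2-C5 each drop to a single bond, and N7-O3 is drawn single on both sides. The product keeps the ester arm on N7 and the cyclopropyl group on C5, now a stereocentre bonded to O3.

The saddle point and the minima on both sides were optimised at B3LYP-D3(BJ)/def2-SVP in gas phase, and every other level is a single point on those structures. At the saddle point the reacting atoms form a ring of five atoms, and the arrangement is endo, with cyclopropyl as the reference group. Two questions are open for this one saddle point. How high is the barrier at each level? And how far does each single point differ from the level of the geometry? Nothing that follows ranks these levels.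

The level is B3LYP-D3(BJ)/def2-SVP in the gas phase, the energies are given in electronic energy and a barrier is counted from the separated molecules, unless something else is named. The calculation gives a barrier that comes to 5.3 kcal/mol in electronic energy above the separated molecules at B3LYP-D3(BJ)/def2-SVP in the gas phase. The single points open with a barrier that comes to 14.6 kcal/mol in electronic energy above the separated molecules at B3LYP/6-31G(d)//B3LYP-D3(BJ)/def2-SVP in the gas phase. A change of basis set brings a barrier that comes to 15.3 kcal/mol in electronic energy above the separated molecules at B3LYP/def2-SVP//B3LYP-D3(BJ)/def2-SVP in the gas phase. The level named like that of the geometry, in another basis set, yields a barrier that comes to 11.1 kcal/mol in electronic energy above the separated molecules at B3LYP-D3(BJ)/def2-TZVP//B3LYP-D3(BJ)/def2-SVP in the gas phase. Another functional in that basis set returns a barrier that comes to 12.7 kcal/mol in electronic energy above the separated molecules at M06-2X/def2-TZVP//B3LYP-D3(BJ)/def2-SVP in the gas phase. The series closes with a barrier that comes to 12.1 kcal/mol in electronic energy above the separated molecules at ωB97M-V/def2-TZVP//B3LYP-D3(BJ)/def2-SVP in the gas phase.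

Now the reaction energies, taken in that order. The step as drawn carries a reaction energy of -35.0 kcal/mol in electronic energy between the separate, relaxed molecules of the two sides at B3LYP-D3(BJ)/def2-SVP in the gas phase. The single points begin with a reaction energy of -30.8 kcal/mol in electronic energy between the separate, relaxed molecules of the two sides at B3LYP/6-31G(d)//B3LYP-D3(BJ)/def2-SVP in the gas phase and a reaction energy of -28.8 kcal/mol in electronic energy between the separate, relaxed molecules of the two sides at B3LYP/def2-SVP//B3LYP-D3(BJ)/def2-SVP in the gas phase. Next stand a reaction energy of -27.2 kcal/mol in electronic energy between the separate, relaxed molecules of the two sides at B3LYP-D3(BJ)/def2-TZVP//B3LYP-D3(BJ)/def2-SVP in the gas phase and a reaction energy of -36.8 kcal/mol in electronic energy between the separate, relaxed molecules of the two sides at M06-2X/def2-TZVP//B3LYP-D3(BJ)/def2-SVP in the gas phase. The series ends with a reaction energy of -38.1 kcal/mol in electronic energy between the separate, relaxed molecules of the two sides at ωB97M-V/def2-TZVP//B3LYP-D3(BJ)/def2-SVP in the gas phase.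

The second question remains, and the levels keep their order. For the opening single point, going from B3LYP-D3(BJ)/def2-SVP to B3LYP/6-31G(d)//B3LYP-D3(BJ)/def2-SVP, in electronic energy in the gas phase, raises the barrier, counted from the separated molecules, by 9.3 kcal/mol. For the next, going from B3LYP-D3(BJ)/def2-SVP to B3LYP/def2-SVP//B3LYP-D3(BJ)/def2-SVP, in electronic energy in the gas phase, raises the barrier, counted from the separated molecules, by 10.0 kcal/mol. Turning to the level that keeps the name of the geometry's level and changes the basis set, going from B3LYP-D3(BJ)/def2-SVP to B3LYP-D3(BJ)/def2-TZVP//B3LYP-D3(BJ)/def2-SVP, in electronic energy in the gas phase, raises the barrier, counted from the separated molecules, by 5.8 kcal/mol. Of the two remaining levels, going from B3LYP-D3(BJ)/def2-SVP to M06-2X/def2-TZVP//B3LYP-D3(BJ)/def2-SVP, in electronic energy in the gas phase, raises the barrier, counted from the separated molecules, by 7.4 kcal/mol. For the final one, going from B3LYP-D3(BJ)/def2-SVP to ωB97M-V/def2-TZVP//B3LYP-D3(BJ)/def2-SVP, in electronic energy in the gas phase, raises the barrier, counted from the separated molecules, by 6.8 kcal/mol.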